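Two bonds have to break, and none has to form, in the step `Fc1cc2[c:10]([C:5](=[O:4])[O-:8])[n:9][o:2][c:3]2cc1-c1ccncc1>>[O:4]=[C:5]=[O:8].Fc1cc([C:10]#[N:9])[c:3]([O-:2])cc1-c1ccncc1`: C5-C10 and N9-O2. The step drawn here, read from left to right, is a Kemp decarboxylation, in which a 1,2-benzisoxazole-3-carboxylate loses carbon dioxide as the N-O bond breaks, drawn as one step.

The reactant, `[O:4]=[C:5]([O-:8])[c:10]1[n:9][o:2][c:3]2cc(-c3ccncc3)c(F)cc12`, is an anion with a five-membered ring fused to a benzene ring. The five-membered ring holds one nitrogen and one oxygen, bonded to each other. The benzene ring carries a fluorine and, on the neighbouring ring carbon, a pyridine ring. The labels show where the change lies. C10 is the ring carbon bonded to N9, and it bears the carboxylate group, whose carbon is C5, with O4 and O8 attached. N9 is bonded to O2, and O2 is bonded to C3 of the benzene ring. The formal negative charge stands on O8.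

Two species stand on the right of the arrow. In `[O:4]=[C:5]=[O:8]`, C5 lies between O4 and O8, and O8-C5 rises to a double bond. In `[N:9]#[C:10]c1cc(F)c(-c2ccncc2)c[c:3]1[O-:2]`, C10 and N9 make up the cyano group, with C10-N9 drawn as a triple bond, and O2 stands on C3 as the oxygen that now bears the formal negative charge. The drawing moves that charge from O8 to O2. What the drawing leaves open is how high the path climbs and where on it the transition state lies.

Following the path calls for a convention. Unless the sentence names something else, read every energy as electronic energy at B3LYP-D3(BJ)/ma-def2-SVP (with p functions on hydrogen) in a conductor-like polarizable continuum model of acetonitrile and every barrier as measured from the minimum at the reactant end of the path; the geometries were optimised in that medium too. The charges are IAO charges and the bond orders are of Wiberg's kind, in the IAO basis. The two bonds to read are C5-C10 and N9-O2. 2% into the stretch of the path in which the bonds change, the electronic energy at B3LYP-D3(BJ)/ma-def2-SVP (with p functions on hydrogen) in a conductor-like polarizable continuum model of acetonitrile stands at 4.2 kcal/mol above the minimum at the reactant end of the path; C5-C10 is 1.56 Å long (bond order 0.87), N9-O2 is 1.47 Å long (0.98). The path has a single stage.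

Where does the transition state lie? The transition state comes at 55% of the stretch of the path in which the bonds change. How high does it stand? The calculation finds a barrier of 20.9 kcal/mol in electronic energy above the minimum at the reactant end of the path at B3LYP-D3(BJ)/ma-def2-SVP (with p functions on hydrogen) in a conductor-like polarizable continuum model of acetonitrile. Beside it stands a barrier of 28.9 kcal/mol in electronic energy above the minimum at the reactant end of the path at ωB97M-V/def2-TZVP//B3LYP-D3(BJ)/ma-def2-SVP (with p functions on hydrogen) in a conductor-like polarizable continuum model of acetonitrile. How far have the two breaking bonds come there? Early or late is judged here by the bond orders: on average the two breaking bonds have come 56% of their way at the transition state (early under 40%, late over 60%), which makes it central; the place on the way, in per cent of the stretch, is a second measure.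

On the product side of the transition state, C5-C10 and N9-O2 are again the bonds to read. 75% into the stretch of the path in which the bonds change, the electronic energy at B3LYP-D3(BJ)/ma-def2-SVP (with p functions on hydrogen) in a conductor-like polarizable continuum model of acetonitrile stands at 16.5 kcal/mol above the minimum at the reactant end of the path; C5-C10 is 2.03 Å long (bond order 0.24), N9-O2 is 2.29 Å long (0.15). At 75% of that stretch the path is not yet at its end: the energy there lies 39.7 kcal/mol above the minimum at the product end of the path. The step carries a -23.2 kcal/mol reaction energy in electronic energy between the minima at the two ends of the path at B3LYP-D3(BJ)/ma-def2-SVP (with p functions on hydrogen) in a conductor-like polarizable continuum model of acetonitrile.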